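Here is the problem I give myself. Dihydrogen adds to a four-membered ring and opens it: `[H]/N=[C:3]1\CC(=C)[NH:5]1.[H][H]>>[H]/N=[CH:3]\CC(=C)[NH2:5]`. How high is the barrier, and where between the two sides does the transition state stand? The level is B3LYP-D3/TZVP in the gas phase and the energies are given in electronic energy, unless something else is named; a barrier is counted from the separate reactants, each as the data set optimised it on its own. Bond orders and charges are ours, at B3LYP-D3(BJ)/def2-SVP on the geometries of the RGD1 data set; the energies are that set's own, at B3LYP-D3/TZVP; the set assigned the saddle point to this reaction with a trained classifier, and it reports no path followed from it at a DFT level.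

I read the structures. The reactant `[H]/N=[C:3]1\CC(=C)[NH:5]1` is a ring of four atoms. C3 carries an exocyclic imine nitrogen and is bonded to the ring nitrogen N5. N5 carries one hydrogen, and its other ring neighbour is the carbon with the exocyclic methylene group. A ring methylene closes the ring back to C3. The second reactant is `[H][H]`, made of Ha and Hb.

Now the product, `[H]/N=[CH:3]\CC(=C)[NH2:5]`. It is an open chain. C3 has a hydrogen, Hb. N5 has a second hydrogen, Ha. I commit to the list: C3-Hb forms, N5-Ha forms, Ha-Hb breaks, N5-C3 breaks. Two bonds made, two bonds lost. The four reacting atoms, C3, Hb, Ha and N5, form a ring of four at the saddle point.

What does that ring look like? The calculation gives 1.69 Å for C3-Hb and 1.17 Å for N5-Ha and 1.24 Å for Ha-Hb and 1.57 Å for N5-C3 at the transition state.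

How far has each bond changed there? One convention is needed: the charges are IAO charges and the bond orders are of Wiberg's kind, in the IAO basis, at B3LYP-D3(BJ)/def2-SVP on the data set's geometries. On the two hydrogen ends: Ha-Hb stands at 73% of its change in bond order at the transition state, and N5-Ha stands at 59% of its change in bond order. On the two bonds at C3: C3-Hb stands at 34% of its change in bond order, and N5-C3 stands at 29% of its change in bond order. Which pairs can be ranked? At the transition state, N5-Ha is further along than C3-Hb, and at the transition state, Ha-Hb is further along than N5-C3. How evenly do the four share the change? The calculation gives a synchronicity of 0.77 at the transition state.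

Is dihydrogen split unevenly in charge? The calculation gives Hb with a charge of -0.32 e at the transition state and Ha with a charge of 0.24 e. The heavy atoms show C3 with a charge of 0.27 e and N5 with a charge of -0.31 e.

Where does the saddle point stand overall? On the average, the four forming and breaking bonds have made 49% of their change in bond order on average. The verdict of the calculation: the transition state is central.

Now the energies. How high is the climb? The calculation gives a barrier of 73.7 kcal/mol in electronic energy at B3LYP-D3/TZVP in the gas phase (above the separate reactants, each as the data set optimised it on its own). What does opening the ring return? The calculation gives a reaction energy in electronic energy at B3LYP-D3/TZVP in the gas phase (between the molecules of the two sides, each as the data set optimised it on its own) that comes to -30.4 kcal/mol. And the way back? For it the calculation gives a 104.1 kcal/mol reverse barrier in electronic energy at B3LYP-D3/TZVP in the gas phase (above the product as the data set optimised it on its own).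

The answer: a barrier of 73.7 kcal/mol in electronic energy at B3LYP-D3/TZVP in the gas phase (above the separate reactants, each as the data set optimised it on its own); a central transition state.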